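In the reactant `C[N+:7]([C-:8](c1cccc(Cl)c1)[CH:4]=[CH2:5])=[CH2:6]`, the nitrogen N7 carries a methyl group and the formal positive charge; it is joined by a double bond to the methylene carbon C6 and by a single bond to C8. C8 carries the formal negative charge, a chlorophenyl ring with its chlorine meta to the point of attachment, and a vinyl group in which C4 is bonded to C8 and C5 is the terminal methylene carbon. The product, `C[N:7]1[C:8](c2cccc(Cl)c2)=[CH:4][CH2:5][CH2:6]1`, has no formal charges as drawn and holds a five-membered ring of N7, C8, C4, C5 and C6. The step drawn here, read from left to right, is a 1,5-electrocyclisation of a C-vinyl azomethine ylide. The new bond is C5-C6, which joins the two methylene ends of the reactant. No bond drawn in the reactant is missing from the product. N7-C6 drops to a single bond. C4-C5 also drops to a single bond. C8-C4 rises to a double bond. On the product side, C5 and C6 are ring methylene carbons, C4 carries one hydrogen, and C8 carries the chlorophenyl ring and no hydrogen. All energies are electronic energies in the gas phase; the geometries come from B3LYP-D3(BJ)/def2-SVP and stay the same at both levels; a reaction energy is the difference between the reactant and the product, each at its lowest located minimum. At M06-2X/def2-TZVP this step's reaction energy is -42.0 kcal/mol; at ωB97M-V/def2-TZVP it is -46.3 kcal/mol: a shift of -4.3 kcal/mol. For this class (124 counted steps), shifts run from -4.4 kcal/mol to -2.1 kcal/mol in eight cases of ten, with a median of -3.5 kcal/mol; this step is among those counted and lies inside that span. For a further step in this class, the estimate of the reaction energy at ωB97M-V/def2-TZVP is the value at M06-2X/def2-TZVP less 3.5 kcal/mol, allowing 1.4 kcal/mol, that span's farthest reach from its median; the margin is on the shift between the two levels alone, not on how accurate either level is. Applied to this step, the rule turns -42.0 kcal/mol into -45.5 kcal/mol (less 3.5 kcal/mol), where ωB97M-V/def2-TZVP gives -46.3 kcal/mol; 0.8 kcal/mol apart, inside the margin.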